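The bonds at stake can be read from `C[c:7]1[n:6][n:9][n:8](-c2ccccc2F)[n:2]1>>C[C:7]#[N+:2][N-:8]c1ccccc1F.[N:6]#[N:9]`: C7-N6 and N8-N9 break, and no bond forms between atoms that were apart. The tetrazole ring has five atoms, C7, N6, N9, N8 and N2; the methyl group stands on C7 and the fluorophenyl group on N8. N6 and N9 leave as dinitrogen, with N9-N6 drawn as a triple bond. C7, N2 and N8 remain as an open chain, with C7-N2 drawn as a triple bond, a formal positive charge on N2 and a formal negative charge on N8.

As drawn, from left to right, this step is a loss of dinitrogen from a 2-substituted tetrazole to a nitrile imine.

The saddle point of this step and the minima on both sides were optimised at B3LYP-D3(BJ)/def2-SVP, and every other level named here is a single point on those geometries. The structures leave two questions open. How high does the saddle point lie above the tetrazole? And what do that height and the energy of the reaction come to from one level to the next?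

The setting, unless another is named: electronic energy, B3LYP-D3(BJ)/def2-SVP, the gas phase, with a barrier measured from the reactant at its lowest located minimum. In the calculation, the path out of the tetrazole crosses a 35.9 kcal/mol barrier above the reactant at its lowest located minimum, in electronic energy at B3LYP-D3(BJ)/def2-SVP in the gas phase. Between the two sides of the step lies an 18.2 kcal/mol reaction energy between the separate, relaxed molecules of the two sides, in electronic energy at B3LYP-D3(BJ)/def2-SVP in the gas phase.

What does the saddle point cost once the basis set is changed and the geometries stay as they are? The next two levels differ from the geometry's own in the basis set alone. The first of them gives a 35.5 kcal/mol barrier above the reactant at its lowest located minimum, in electronic energy at B3LYP-D3(BJ)/6-31G(d)//B3LYP-D3(BJ)/def2-SVP in the gas phase. For the reaction, the same level yields a 20.5 kcal/mol reaction energy between the separate, relaxed molecules of the two sides, in electronic energy at B3LYP-D3(BJ)/6-31G(d)//B3LYP-D3(BJ)/def2-SVP in the gas phase. From B3LYP-D3(BJ)/def2-SVP to B3LYP-D3(BJ)/6-31G(d)//B3LYP-D3(BJ)/def2-SVP the barrier, counted from the reactant at its lowest located minimum, moves by 0.4 kcal/mol: the two values count as about the same; both barriers are in electronic energy in the gas phase. The second gives a 32.8 kcal/mol barrier above the reactant at its lowest located minimum, in electronic energy at B3LYP-D3(BJ)/def2-TZVP//B3LYP-D3(BJ)/def2-SVP in the gas phase. Its figure for the reaction is a 12.2 kcal/mol reaction energy between the separate, relaxed molecules of the two sides, in electronic energy at B3LYP-D3(BJ)/def2-TZVP//B3LYP-D3(BJ)/def2-SVP in the gas phase. From B3LYP-D3(BJ)/def2-SVP to B3LYP-D3(BJ)/def2-TZVP//B3LYP-D3(BJ)/def2-SVP the barrier, counted from the reactant at its lowest located minimum, falls by 3.1 kcal/mol; both barriers are in electronic energy in the gas phase.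

Two levels remain, and these change the functional as well as the basis set. What do the same two quantities come to there? The first of the pair gives a 42.3 kcal/mol barrier above the reactant at its lowest located minimum, in electronic energy at M06-2X/def2-TZVP//B3LYP-D3(BJ)/def2-SVP in the gas phase. The reaction comes out with a 14.8 kcal/mol reaction energy between the separate, relaxed molecules of the two sides, in electronic energy at M06-2X/def2-TZVP//B3LYP-D3(BJ)/def2-SVP in the gas phase. From B3LYP-D3(BJ)/def2-SVP to M06-2X/def2-TZVP//B3LYP-D3(BJ)/def2-SVP the barrier, counted from the reactant at its lowest located minimum, rises by 6.4 kcal/mol; both barriers are in electronic energy in the gas phase. The last level gives a 44.0 kcal/mol barrier above the reactant at its lowest located minimum, in electronic energy at ωB97X-D/def2-TZVP//B3LYP-D3(BJ)/def2-SVP in the gas phase. Beside it stands a 19.4 kcal/mol reaction energy between the separate, relaxed molecules of the two sides, in electronic energy at ωB97X-D/def2-TZVP//B3LYP-D3(BJ)/def2-SVP in the gas phase. From B3LYP-D3(BJ)/def2-SVP to ωB97X-D/def2-TZVP//B3LYP-D3(BJ)/def2-SVP the barrier, counted from the reactant at its lowest located minimum, rises by 8.1 kcal/mol; both barriers are in electronic energy in the gas phase.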